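Let us start with what stands on the board. One reactant is `C[C:4]1=[C:8]=[C:1]1N`, a ring of three carbons. C4 bears a methyl group, C1 bears an amino group, and C8 sits between them with no substituent at all. The other reactant is `[CH2:7]=N`, in which C7 is doubly bonded to nitrogen and carries H7. The product is `[H]/N=[CH:7]/[CH:8]1[C:4](C)=[C:1]1N`. Reading the two sides against each other, C7-H7 breaks, C8-H7 forms and C8-C7 forms, so C8 ends up holding both the hydrogen and the imine carbon. The three reacting atoms C8, C7 and H7 form a ring of three atoms at the transition state.

What would one expect from the drawings alone? The forecaster pictured C8 as a divalent carbon with a filled in-plane pair and an empty orbital. It reasoned that the amino group feeds electron density into the ring and onto C8. The forecaster thought the empty orbital would engage the hydrogen in a hydride-like transfer, and it thought the nitrogen next to C7 could support the positive character left there. The carbon-carbon closure was expected only once the hydrogen had largely moved. The forecaster concluded that the path would pass one transition state yet run in two stages, with a fleeting hydrogen-transferred arrangement in between. On the height, the forecaster reasoned that the amino group tames C8 and that the bond to H7 is a strong one, while it thought the support at C7 should ease the climb. It expected a transition state midway between the two ends.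

Now we walk along the path. Two conventions before any number: by bond order is meant the Wiberg bond order in the IAO basis, and unless something else is named, an energy here is an electronic energy at B3LYP-D3(BJ)/def2-SVP in the gas phase, and a barrier is counted from the complex of the two partners.

We look at H7 where it stands between its two carbons: at 25% of the stretch of the path in which the bonds change the electronic energy at B3LYP-D3(BJ)/def2-SVP in the gas phase is 26.1 kcal/mol above the complex of the two partners, with C8-H7 at 1.35 Å (bond order 0.44), C8-C7 at 2.52 Å (0.23), C7-H7 at 1.41 Å (0.50). The timing of the two bonds to hydrogen is settled by the calculation: along the path C8-H7 and C7-H7 change together.

Where is the top of the climb? The transition state lies at 41% of the stretch of the path in which the bonds change. The path there reaches a barrier of 37.1 kcal/mol in electronic energy above the complex of the two partners at B3LYP-D3(BJ)/def2-SVP in the gas phase. A single-point energy on the same geometries gives a barrier of 43.2 kcal/mol in electronic energy above the complex of the two partners at ωB97M-V/def2-TZVP//B3LYP-D3(BJ)/def2-SVP in the gas phase. On the height, then: the blind forecast of 24.0 kcal/mol for the barrier in electronic energy above the complex of the two partners at B3LYP-D3(BJ)/def2-SVP in the gas phase came out 13.1 kcal/mol too low.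

Next we ask what the two carbons are doing once the top is passed. In the calculation, at 50% of the stretch of the path in which the bonds change the electronic energy at B3LYP-D3(BJ)/def2-SVP in the gas phase is 34.3 kcal/mol above the complex of the two partners, with C8-H7 at 1.08 Å (bond order 0.91), C8-C7 at 2.44 Å (0.37), C7-H7 at 2.33 Å (0.01). The remaining event on the way to the product is the closure of the carbon-carbon bond, and C8-C7 is half changed at 65% of the stretch of the path in which the bonds change.

Turning to the sequence: the blind forecast that C7-H7 would change before C8-C7 along the path holds: along the path C7-H7 changes before C8-C7. As for where the saddle point sits, the forecast that the transition state would be central does not hold: judged by how far the bond changes have come, the transition state is late. The forecast that the path would run in two stages does not hold: the path runs in one stage.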